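The bonds to be made and broken are read from the labels of the reaction `CCC/[C:2](=[CH:1]/[CH:4]=[CH2:3])[CH:8]=[CH2:5]>>CCC[C:2]1=[CH:8][CH2:5][CH2:3][CH:4]=[CH:1]1`. The step drawn here, read from left to right, is a 6 pi electrocyclic ring closure. The reactant is a chain of six carbon atoms, running C3, C4, C1, C2, C8, C5, with propyl as its one substituent. Its three double bonds are C3-C4, C1-C2 and C8-C5, and the single bonds C4-C1 and C2-C8 link them. The two ends of the chain, C3 and C5, are unsubstituted methylene ends, each bearing two hydrogens. C4, C1 and C8 each bear one hydrogen. C2 bears no hydrogen: the propyl group sits there, on the central double bond of the chain. As drawn, the configuration at C1-C2 places C4 and C8 on the same side of that double bond, with the propyl group on the side opposite C4. One sigma bond is new: C3-C5 forms between the two methylene ends. No connection of the chain is severed, and the remaining changes are changes of order. C3-C4 drops to a single bond, as do C1-C2 and C8-C5. C4-C1 rises to a double bond, and so does C2-C8. The propyl chain and all the bonds to hydrogen stay as drawn. The product `CCC[C:2]1=[CH:8][CH2:5][CH2:3][CH:4]=[CH:1]1` is a cyclohexadiene, a ring of six carbon atoms closed by the new bond between two adjacent methylene groups. Its two ring double bonds are joined through C1-C2, and the propyl group stands on C2, an inner carbon of that diene.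

Both barriers are electronic energies in the gas phase, counted from the reactant at its lowest located minimum, on geometries from B3LYP-D3(BJ)/def2-SVP. 28.0 kcal/mol at B3LYP-D3(BJ)/def2-SVP, 30.3 kcal/mol at ωB97M-V/def2-TZVP: this step's barrier moves by +2.3 kcal/mol between the two. For that change the class's median is +1.8 kcal/mol over 171 steps computed alike; eight of ten lie between +1.0 kcal/mol and +3.1 kcal/mol; this step lies inside that span. In eight of ten or more of these steps the class's median, added to the barrier at B3LYP-D3(BJ)/def2-SVP, gave the barrier at ωB97M-V/def2-TZVP to within 1.3 kcal/mol: on a next step of the class computed alike allow for that much. Tried on this step: 29.8 kcal/mol expected, 30.3 kcal/mol found at ωB97M-V/def2-TZVP: off by 0.5 kcal/mol, inside the allowance.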